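Which bonds have to be made and broken in `C[CH:5]=[N+:3]=[N-:4].CC(=O)O[CH:1]=[C:2](C)C>>CC(=O)O[C@@H:1]1[C@@H:5](C)[N:3]=[N:4][C:2]1(C)C`, and how high is the barrier?

The step drawn here, read from left to right, is a 1,3-dipolar cycloaddition of a diazo compound to an alkene.

Two new bonds have to be made: C5-C1 and N4-C2. No bond on the drawing is lost outright. C5-N3 drops to a single bond, and C1-C2 drops to a single bond.

Now let us see where those atoms sit. The molecule on the left is diazoethane. C5 carries a methyl group and one hydrogen, and it is joined by a double bond to N3, which is joined by a double bond to N4. N3 bears the formal positive charge, and N4, the end atom, bears the formal negative charge. The atoms that take up new bonds are C5 and N4, the two ends of this three-atom chain, with N3 between them.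

The other molecule is an alkene with an acetate group. C1 and C2 are the two carbons of its double bond. C1 carries one hydrogen and the acetate oxygen, and C2 carries two methyl groups and no hydrogen. The carbonyl of the acetate group has no part in the bond changes as drawn.

So C5, with its methyl group, pairs with the oxygen-bearing C1, and N4 pairs with the dimethyl carbon C2. The product holds a new ring of five atoms: C1, C5, N3, N4 and C2. N3 and N4 are now neutral and joined by a double bond, and C1 and C5 are drawn as stereocentres.

The geometries come from B3LYP-D3(BJ)/def2-SVP; the barriers, electronic energies in the gas phase, count from the separated molecules. +3.5 kcal/mol: by so much this step's barrier moves from B3LYP-D3(BJ)/def2-SVP, 11.3 kcal/mol, to ωB97M-V/def2-TZVP, 14.8 kcal/mol. Over 633 steps of the class, computed alike, that change has a median of +4.0 kcal/mol; its middle eight tenths run from +3.2 kcal/mol to +5.8 kcal/mol: this step lies inside that span. A next step of this class computed alike: its barrier at B3LYP-D3(BJ)/def2-SVP plus the class's median, give or take 1.8 kcal/mol, is what to expect at ωB97M-V/def2-TZVP: it held in eight of ten or more of these steps. For this step the sum is 15.3 kcal/mol and the barrier at ωB97M-V/def2-TZVP 14.8 kcal/mol: 0.5 kcal/mol apart, within the allowance.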